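Question: which bonds change when this azine meets this alkene, and how high is the barrier of the step? Each reacting carbon of the azine in `[cH:4]1[cH:1][n:7][n:10][cH:9][n:6]1.CC(C)C[CH:5]=[CH2:2]>>CC(C)C[C@@H:5]1[C@H:1]2[CH:4]=[N:6][C@H:9]([N:10]=[N:7]2)[CH2:2]1` bears one hydrogen, while the reacting carbons of the alkene carry an isobutyl group and a hydrogen on C5 and two hydrogens on C2. As drawn, from left to right, this step is a Diels-Alder reaction of an azine with an alkene.

The azine `[cH:4]1[cH:1][n:7][n:10][cH:9][n:6]1` is a six-membered ring of three carbons and three nitrogens, running C4, C1, N7, N10, C9, N6 and back to C4. C1 therefore has N7 and C4 as its ring neighbours, C9 has N10 and N6, and these two carbons stand opposite each other across the ring. C4 also bears a hydrogen, and the ring carries no other substituent. The alkene `[CH2:2]=[CH:5]CC(C)C` has a methylene end at C2, and the branching carbon of its isobutyl chain stands one methylene away from C5.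

Two bonds form: C1-C5 joins the substituted alkene carbon to the azine, and C9-C2 joins the methylene end to the opposite ring carbon. C5-C2 drops to a single bond. In the former ring, C1-N7, N10-C9, C4-C1 and C9-N6 each drop to a single bond, while N7-N10 and C4-N6 each rise to a double bond.

The product `CC(C)C[C@H:5]1[CH2:2][C@@H:9]2[N:6]=[CH:4][C@H:1]1[N:7]=[N:10]2` is bicyclic: C1 and C9 are its bridgeheads, each still bearing a hydrogen, and three two-atom bridges link them, namely C5-C2, N7-N10 and C4-N6.

Barriers from the separated molecules, in electronic energy, in the gas phase, on geometries optimised at B3LYP-D3(BJ)/def2-SVP. Between B3LYP-D3(BJ)/def2-SVP and B3LYP-D3(BJ)/def2-TZVP this step's barrier moves by +3.4 kcal/mol: from 15.9 kcal/mol to 19.3 kcal/mol. The 221 steps of its class computed alike show +4.3 kcal/mol in the median for that change, eight of ten between +3.6 kcal/mol and +5.5 kcal/mol: this step lies under the lower end of that span. For a next step of this class computed alike: add the class's median to the barrier at B3LYP-D3(BJ)/def2-SVP and allow for 1.2 kcal/mol: so near the sum came to the barrier at B3LYP-D3(BJ)/def2-TZVP in eight of ten or more of these steps. For this step the sum is 20.2 kcal/mol and the barrier at B3LYP-D3(BJ)/def2-TZVP 19.3 kcal/mol: 0.9 kcal/mol apart, within the allowance.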